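In `c1(C[C@H]2[C@](C)(O)CC[C@@H]3[C@@]2(CCCC3(C)C)C)c(OC[CH:6]=[CH2:5])[c:1]c(cc1O)C>>[C@@H]12C(CCC[C@@]2([C@H]([C@@](CC1)(O)C)Cc1c(cc([c:1]2[C@@H:6]([CH2:5])COc21)C)O)C)(C)C`, one bond is drawn as new, C6-C1, and none is drawn as broken. C5-C6 becomes a single bond. The reactant carries its unpaired electron on C1, a ring carbon lying between the ring carbon that bears the methyl group and the ring carbon that bears the allyloxy group. C6 is the inner alkene carbon of that allyl group, and C5 is its terminal methylene. The ring also carries a phenol hydroxyl group and a methylene link to a bicyclic unit with a tertiary alcohol. In the product the unpaired electron stands on C5, a methylene end bonded to C6, and the new ring holds C1, C6, the allyl methylene carbon, the ether oxygen and the ring carbon bearing that oxygen. As drawn, the step is an attack of an aryl radical on an allyl group that closes a five-membered ring.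

How far apart are C6 and C1 at the saddle, and what has become of the alkene bond? The optimised reactant has C5-C6 at 1.32 Å at the reactant end of the path. The transition state has C6-C1 at 2.33 Å at the saddle and C5-C6 at 1.34 Å in the transition state. The product has C6-C1 measuring 1.52 Å at the path's product end and C5-C6 at 1.48 Å at the path's product end.

How high is the barrier to this closure? OrbMol v2 (a neural network potential) provided the energies and geometries. Throughout, energies are gas-phase electronic energy, measured from the starting minimum. The calculation gives a barrier that comes to 2.3 kcal/mol. And where does the step arrive? For the two sides of the step, it finds a reaction energy that comes to -35.6 kcal/mol between the two end minima. The path was followed from one initial conformer. The potential mimics ωB97M-V with def2-TZVPD.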